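Faced with `CC(=O)[CH:9]=[N+:4]=[N-:5].COC[C:1]#[C:7]C>>COC[C:1]1=[C:7](C)[C@H:9](C(C)=O)[N:4]=[N:5]1`, the forecaster thought at once that the triple bond would have to bend at both of its carbons.

The step drawn here, read from left to right, is a 1,3-dipolar cycloaddition of a diazo compound to an alkyne. Partner A is `CC(=O)[CH:9]=[N+:4]=[N-:5]`, which bears N4, N5 and C9, and partner B is `C[C:7]#[C:1]COC`, which bears C1 and C7. Reading the drawing as a synthetic chemist does, C9 carries a hydrogen and the acetyl group, N5 is the end nitrogen of the diazo unit, C7 carries a methyl group and C1 carries a methoxymethyl group. C9-C7 and N5-C1 are new bonds, and they close a five-membered ring made of C1, C7, C9, N4 and N5. The drawing shows C9-N4 dropping to a single bond, and the triple bond C7-C1 ends up as a double bond in the ring.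

The forecaster reasoned that the acetyl group would lower the empty orbital of the dipole. The forecaster judged the methyl and methoxymethyl groups to be weak donors, and it thought that neither orbital pairing would dominate. The forecaster argued that ordering two molecules into one arrangement would cost entropy as well. The forecaster concluded that these costs would add up to its figure for the free-energy climb from the complex of the two molecules.

The forecaster pictured the carbon end of the dipole as the softer end, pairing with C7. It reasoned that C9-C7 would be the more developed bond at the transition state. It expected N5-C1 to stay the looser contact, with the methoxymethyl group on C1 somewhat in the way. The forecaster guessed a length for each bond on that reasoning. The forecaster weighed the climb against a ring closure that would release some energy or none, and it concluded that the transition state would be central.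

Now to the calculation. Here the level is PBE0-D3(BJ)/def2-TZVP//B3LYP-D3(BJ)/def2-SVP in the gas phase, energies are told in free energy (harmonic, 1 atm) and a barrier is measured from the complex of the two partners, save where something else is named. As someone who has to run the reaction, I want the shape of the path before anything else. The path runs in one stage, and the saddle point carries a single imaginary frequency of 443i cm-1. In that motion, of the stretching of the two forming bonds in the imaginary mode, C9-C7 makes up 61%.

Next comes the price of getting each molecule into shape. The electronic distortion energy of partner B at B3LYP-D3(BJ)/def2-SVP in the gas phase, 11.6 kcal/mol, is smaller than that of partner A, 21.6 kcal/mol. Set against that stands an electronic interaction energy of -18.8 kcal/mol between the two distorted partners at the transition state at B3LYP-D3(BJ)/def2-SVP in the gas phase. As for the frontier orbitals, the gap from the HOMO of partner A to the LUMO of partner B at B3LYP-D3(BJ)/def2-SVP, 7.7 eV, is larger than the gap from the HOMO of partner B to the LUMO of partner A at B3LYP-D3(BJ)/def2-SVP, 4.8 eV.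

Then the climb itself. One figure for it is a 14.5 kcal/mol barrier at B3LYP-D3(BJ)/def2-SVP in the gas phase, in electronic energy, above the separated molecules. The figure I plan around is a 24.6 kcal/mol barrier at PBE0-D3(BJ)/def2-TZVP//B3LYP-D3(BJ)/def2-SVP in the gas phase, in free energy (harmonic, 1 atm), above the complex of the two partners. The blind forecast of 28.0 kcal/mol for the barrier in free energy (harmonic, 1 atm) above the complex of the two partners at PBE0-D3(BJ)/def2-TZVP//B3LYP-D3(BJ)/def2-SVP in the gas phase lies 3.4 kcal/mol over the calculated value. Over the whole step the calculation has a reaction energy of -38.7 kcal/mol at PBE0-D3(BJ)/def2-TZVP//B3LYP-D3(BJ)/def2-SVP in the gas phase, in free energy (harmonic, 1 atm), between the minima at the two ends of the path.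

Back at the saddle point, the optimised structure has C9-C7 measuring 2.27 Å at the transition state. The forecast of 2.25 Å for C9-C7 is 0.02 Å shorter than the calculated value and counts as a hit. The other new bond shows N5-C1 measuring 2.21 Å, and the forecast of 2.55 Å for N5-C1 is 0.34 Å longer than the calculated value. For comparison, the finished ring has C9-C7 measuring 1.50 Å at the product end of the path and N5-C1 measuring 1.42 Å.

How far has the bonding come at that point? The bond orders are of Wiberg's kind, in the IAO basis and the charges are IAO charges, at B3LYP-D3(BJ)/def2-SVP. The new bonds stand at a C9-C7 bond order of 0.29 at the transition state and an N5-C1 bond order of 0.30. The bonds of the two starting molecules stand at a C9-N4 bond order of 1.25, a C7-C1 bond order of 2.44 and an N4-N5 bond order of 2.28. Between the two molecules, partner A has given up 0.03 e of charge at the transition state and partner B has taken up 0.03 e of charge at the transition state. Put as progress, C9-C7 has covered 29% of the way to its product bond order at the transition state, and N5-C1 has covered 27% of the way to its product bond order. The two forming bonds have made 28% of their change in bond order on average, with a synchronicity of 0.96 at the transition state. The blind forecast that the transition state would be central does not hold: the transition state is early.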